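Let us start from what stands on the board: `FC(F)(F)[C:1]#[N+:9][O-:2].COC[C:8]#[CH:5]>>COC[c:8]1[c:1](C(F)(F)F)[n:9][o:2][cH:5]1`. On the left, C1 carries a trifluoromethyl group and is joined by a triple bond to N9. N9 bears a formal positive charge and is bonded to O2, which bears a formal negative charge. In the second molecule C8 and C5 share a triple bond; C8 carries a methoxymethyl group, and C5 carries a hydrogen atom. On the right, both substituents are still in place, the trifluoromethyl group on C1 and the methoxymethyl group on C8. Two bonds form: C1-C8 and O2-C5. The product as drawn holds a ring of five atoms, with nitrogen and oxygen side by side. The step drawn here, read from left to right, is a 1,3-dipolar cycloaddition of a nitrile oxide to an alkyne.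

Now the questions we want to put to this saddle point. How high is it? From which starting point do we count? And how far does the number move when the structures stay and the level or the medium changes? We begin by fixing our terms. Barriers are counted from the separated molecules; unless something else is named they are given in electronic energy, in the gas phase, at ωB97M-V/def2-TZVP//B3LYP-D3(BJ)/def2-SVP.

How high, then? The calculation arrives at a barrier of 12.7 kcal/mol above the separated molecules, in electronic energy at ωB97M-V/def2-TZVP//B3LYP-D3(BJ)/def2-SVP in the gas phase. That is one zero. The two molecules also form a complex at the reactant end of the path, and this minimum is a starting point of its own. From this second zero the saddle point has a barrier of 16.3 kcal/mol above the complex of the two partners, in electronic energy at ωB97M-V/def2-TZVP//B3LYP-D3(BJ)/def2-SVP in the gas phase. How far apart do the two zeros lie at the level of the geometries? Counted from the complex of the two partners the barrier in electronic energy at B3LYP-D3(BJ)/def2-SVP in the gas phase is 5.7 kcal/mol higher than counted from the separated molecules. One caution: in a basis of this size each partner borrows the other's basis functions once the two are close, which lowers the complex and the transition state by a few kcal/mol against the separated molecules (basis-set superposition).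

Now we leave the zero alone, keep the structures and change the level. Level after level on the same structures (the saddle point and the minima on both sides, from B3LYP-D3(BJ)/def2-SVP), the barrier in electronic energy above the separated molecules in the gas phase reads 7.7 kcal/mol at B3LYP-D3(BJ)/def2-SVP, 11.3 kcal/mol at B3LYP/6-31G(d), 13.1 kcal/mol at M06-2X/6-311+G(d,p), 15.3 kcal/mol at M06-2X/def2-TZVP and 12.7 kcal/mol at ωB97M-V/def2-TZVP. Each entry can also be read against the geometries' own level. Take the second entry: with B3LYP-D3(BJ)/def2-SVP as the reference, B3LYP/6-31G(d)//B3LYP-D3(BJ)/def2-SVP gives a barrier, counted from the separated molecules, that is 3.6 kcal/mol higher, in electronic energy in the gas phase. Moving along the row, with B3LYP-D3(BJ)/def2-SVP as the reference, M06-2X/6-311+G(d,p)//B3LYP-D3(BJ)/def2-SVP gives a barrier, counted from the separated molecules, that is 5.4 kcal/mol higher, in electronic energy in the gas phase. One place on, with B3LYP-D3(BJ)/def2-SVP as the reference, M06-2X/def2-TZVP//B3LYP-D3(BJ)/def2-SVP gives a barrier, counted from the separated molecules, that is 7.6 kcal/mol higher, in electronic energy in the gas phase.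

The last thing we vary is the medium. We take one solvent in two continuum models: the barrier, counted from the separated molecules, rises by 1.9 kcal/mol on the way from the gas phase into a conductor-like polarizable continuum model of acetonitrile, at B3LYP-D3(BJ)/def2-SVP, in electronic energy, and the barrier, counted from the separated molecules, rises by 1.8 kcal/mol on the way from the gas phase into the SMD (solvation model based on density) continuum model of acetonitrile, at B3LYP-D3(BJ)/def2-SVP, in electronic energy. Then comes the second solvent, again in two models: the barrier, counted from the separated molecules, rises by 1.1 kcal/mol on the way from the gas phase into a conductor-like polarizable continuum model of toluene, at B3LYP-D3(BJ)/def2-SVP, in electronic energy, and the barrier, counted from the separated molecules, rises by 1.4 kcal/mol on the way from the gas phase into the SMD (solvation model based on density) continuum model of toluene, at B3LYP-D3(BJ)/def2-SVP, in electronic energy.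

Where does the step lead? The path has a reaction energy between the minima at the two ends of the path, in electronic energy at B3LYP-D3(BJ)/def2-SVP in the gas phase that comes to -81.8 kcal/mol. The same path has a reaction energy between the minima at the two ends of the path, in electronic energy at ωB97M-V/def2-TZVP//B3LYP-D3(BJ)/def2-SVP in the gas phase that comes to -87.1 kcal/mol.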